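Look at what sits on the reacting atoms in `[CH2:9]=[S+:6][O-:2].C/[CH:8]=[CH:7]\c1cc(F)cc(F)c1>>C[C@@H:8]1[O:2][S:6][CH2:9][C@@H:7]1c1cc(F)cc(F)c1`. On the alkene, C8 carries a methyl group and C7 carries a phenyl ring with two fluorine atoms, each meta to the point of attachment. Methyl and ring are drawn on the same side of the C7-C8 double bond. What about the small molecule? It is a chain of three heavy atoms: C9 is a methylene end with two hydrogens, double-bonded to S6, and S6 carries a formal plus charge next to O2, which carries a formal minus charge. So you have a carbon at one end of the chain, an oxygen at the other, and two alkene carbons to receive them. Which end meets which carbon? Read the product: it holds a ring of five atoms, running C8, O2, S6, C9, C7 and back to C8. That ring contains one oxygen, one sulfur and three carbons. So C9, the methylene end, is joined to C7, the carbon with the fluorinated ring, and O2 is joined to C8, the carbon with the methyl group. Two bonds form, C9-C7 and O2-C8, and they belong to the same step. And what becomes of the double bonds? C9-S6 drops to a single bond, and C7-C8 drops to a single bond. The formal charges are gone in the product, where O2 has two single bonds, to S6 and C8, and S6 has two, to O2 and C9. Outside the ring stand the methyl group on C8 and the fluorinated phenyl ring on C7, and each of these two carbons is now a stereocentre with one hydrogen. The transition state is endo, and its reacting atoms form a ring of five atoms. How high is the pass to it?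

No structure was relaxed in a solvent: each number there rests on single points at the gas-phase geometries and is set against the gas phase; energies are electronic, at B3LYP-D3(BJ)/def2-SVP, the barrier counted from the complex of the two partners; 0.5 kcal/mol or less counts as about the same. For this step the calculation finds a barrier of 16.8 kcal/mol in the gas phase. In acetonitrile the conductor-like model raises the barrier by 0.1 kcal/mol and SMD lowers it by 0.7 kcal/mol: the first counts as about the same as in the gas phase. In toluene the conductor-like model leaves the barrier unchanged to the tenth of a kcal/mol and SMD lowers it by 0.6 kcal/mol: the first counts as about the same as in the gas phase. Acetonitrile and toluene leave the barrier about where the other does, 0.1 kcal/mol apart, both in the conductor-like model. By charge is meant the IAO charge. The labelled atoms are C9, S6 and O2 of the small molecule and C7 and C8 of the alkene: C9-C7 and O2-C8 form, C9-S6 and C7-C8 each drop to a single bond, and S6-O2 is drawn single on both sides. Signs aside, the labelled atoms bear 0.52 e less charge at the transition state than at the reactant end of the path. Of every 100 steps computed alike whose labelled atoms bear over 0.10 e less charge, signs aside, at the transition state, acetonitrile in the conductor-like model lowers the barrier in 31, leaves it about the same in 35 and raises it in 34: this step is one of the 35 with about the same barrier; in SMD acetonitrile lowers this step's barrier. The def2-SVP basis is too small for the bonds of oxidised sulfur. On the same geometries the more reliable ωB97M-V/def2-TZVP gives this step a gas-phase barrier of 24.5 kcal/mol.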